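Let us begin with what the forecaster has on the board: the two structures, the bonds that change, the level and the medium. It has no number from the calculation, so everything it says comes from looking at the drawing. Here is the step as drawn: `c1coc([C:2]([O:4][CH2:9][CH:1]=[CH2:6])=[S:8])c1>>c1coc([C:2](=[O:4])[S:8][CH2:6][CH:1]=[CH2:9])c1`.

The step drawn here, read from left to right, is a concerted [3,3] rearrangement of an O-allylic thiono compound to the S-allylic thiolo compound.

Let us read the drawing slowly. C2 carries the furan ring, O4 and S8, and the allyl chain hangs from O4 through C9, with C1 in the middle and C6 at the far end. O4-C9 breaks and S8-C6 forms. C2-O4 rises to a double bond while S8-C2 drops to a single bond. Along the chain, C9-C1 rises to a double bond while C1-C6 drops to a single bond. Six atoms take part, S8, C2, O4, C9, C1 and C6, and at the saddle point they lie roughly as in the boat form of cyclohexane.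

The forecaster reasoned that gaining a carbon-oxygen double bond for a weaker carbon-sulfur double bond should make the step strongly downhill. The forecaster argued that such a step should have an early transition state. It expected only a moderate stretch in O4-C9. It expected S8-C6 to stay long, since sulfur is large and the new bond should still be incomplete. It guessed the barrier by adding a penalty for the boat to a chair value.

Now we go to the saddle point, which has a single imaginary frequency of 421i cm-1. Of the stretching of the two forming and breaking bonds in the imaginary mode, O4-C9 makes up 74%.

Take the new bond next. The computed structures have S8-C6 measuring 1.84 Å at the product end of the path and S8-C6 measuring 2.55 Å at the transition state. The forecast of 2.65 Å for S8-C6 was 0.10 Å too long, which counts as a hit.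

On the oxygen side of the ring, the optimised geometries have O4-C9 measuring 1.44 Å at the reactant end of the path and O4-C9 measuring 1.90 Å at the transition state. The forecast of 1.98 Å for O4-C9 was 0.08 Å too long, which counts as a hit.

We turn from lengths to electrons. By bond order is meant the Wiberg bond order in the IAO basis, by charge the IAO charge, at B3LYP-D3(BJ)/def2-SVP. The saddle point has an S8-C6 bond order of 0.33 at the transition state and an O4-C9 bond order of 0.43. Around C2 we find a C2-O4 bond order of 1.43 and an S8-C2 bond order of 1.34. Along the allyl chain we find a C9-C1 bond order of 1.36 and a C1-C6 bond order of 1.53.

How far has each bond come? S8-C6 has made 34% of its change in bond order, and O4-C9 has made 53% of its change in bond order. The two forming and breaking bonds have made 43% of their change in bond order on average, and the calculation has a synchronicity of 0.78 at the transition state. The blind forecast that the transition state would be early does not hold: this is a central transition state. At the transition state, O4-C9 is further along than S8-C6. The path has a single stage.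

Let us look at two atoms at the ends of the ring's new and old bonds. The oxygen has -0.29 e on O4 at the reactant end of the path and -0.38 e on O4 at the transition state. The far alkene carbon has -0.26 e on C6 at the reactant end of the path and -0.18 e on C6 at the transition state.

That leaves the energies. Energies are given in electronic energy with zero-point energy at ωB97X-D/def2-TZVP//B3LYP-D3(BJ)/def2-SVP in the gas phase, unless something else is named, and a barrier is counted from the minimum at the reactant end of the path. Over the whole step we write down a reaction energy in electronic energy with zero-point energy between the minima at the two ends of the path at ωB97X-D/def2-TZVP//B3LYP-D3(BJ)/def2-SVP in the gas phase that comes to -13.1 kcal/mol.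

Two continuum media go on the board next. Going from the gas phase to a conductor-like polarizable continuum model of acetonitrile at B3LYP-D3(BJ)/def2-SVP, in electronic energy, lowers the barrier, counted from the reactant at its lowest located minimum, by 1.5 kcal/mol. Going from the gas phase to a conductor-like polarizable continuum model of toluene at B3LYP-D3(BJ)/def2-SVP, in electronic energy, moves the barrier, counted from the reactant at its lowest located minimum, by 0.8 kcal/mol, which counts as about the same.

Finally, we come to the height of the climb across the methods. With the saddle point and the minima on both sides kept as optimised at B3LYP-D3(BJ)/def2-SVP, the barrier in electronic energy with zero-point energy above the minimum at the reactant end of the path in the gas phase comes to 26.4 kcal/mol at B3LYP-D3(BJ)/def2-SVP, 26.9 kcal/mol at B3LYP/6-31G(d), 29.0 kcal/mol at PBE0-D3(BJ)/def2-SVP, 30.1 kcal/mol at ωB97X-D/6-311+G(d,p) and 31.1 kcal/mol at ωB97X-D/def2-TZVP. The blind forecast of 31.0 kcal/mol for the barrier in electronic energy with zero-point energy above the minimum at the reactant end of the path at ωB97X-D/def2-TZVP//B3LYP-D3(BJ)/def2-SVP in the gas phase was 0.1 kcal/mol too low, which counts as a hit.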